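`C1C[CH:9]([C:6]#[N:8])C1`

Cyclobutanecarbonitrile carries its cyano group on C9, the one ring carbon with a substituent, in the step drawn as `C1C[CH:9]([C:6]#[N:8])C1>>C1C[CH:9]([N+:8]#[C-:6])C1`. The bonds that change in this step: a carbon-nitrogen bond forms and a carbon-carbon bond breaks; the members of its class, steps that start from one molecule, drawn from two public data sets and recomputed here, share this pattern. For the class it counts which bonds change and which of them share an atom, nothing else in the molecule; no member has more than 10 non-hydrogen atoms. The reactant is a neutral molecule built on a cyclobutane ring, four carbons as drawn, three of them methylene groups. Both drawings hold five carbon atoms and one nitrogen, and the two molecules are isomers. C9 bears one hydrogen, two methylene neighbours in the ring and the cyano carbon C6. The two methylene groups beside C9 carry no substituent, and the third methylene, bonded to both of them, closes the ring. C6 is bonded to C9 and N8 alone, with a triple bond to N8, and N8 stands at the end of the group, bonded to C6 alone; neither atom carries a formal charge. Both changing bonds meet at C9: C6-C9 breaks and N8-C9 forms. The product is cyclobutyl isocyanide, in which N8-C9 is the new bond to the ring. N8 now bears a formal positive charge, and C6 stands at the end of the group with a formal negative charge. Barriers from the minimum at the reactant end of the path, in electronic energy, in the gas phase, on geometries optimised at B3LYP-D3(BJ)/def2-SVP. This step's barrier is 59.1 kcal/mol at M06-2X/def2-TZVP and 58.4 kcal/mol at ωB97M-V/def2-TZVP: it moves by -0.7 kcal/mol. Its class, 297 steps computed alike, has a median of -0.6 kcal/mol for that change, with eight of ten from -1.4 kcal/mol to +2.3 kcal/mol: this step lies inside that span. The class's median move, -0.6 kcal/mol, is smaller than the allowance, so it is the allowance that counts; for a next step computed alike expect the barrier at ωB97M-V/def2-TZVP within 2.9 kcal/mol of its barrier at M06-2X/def2-TZVP plus the class's median: the sum lay that near in eight of ten or more of the steps counted. With nothing added this step's barriers at M06-2X/def2-TZVP and at ωB97M-V/def2-TZVP lie 0.7 kcal/mol apart; with the median added the sum reads 58.5 kcal/mol and misses by 0.1 kcal/mol: within the allowance. This step belongs to the 297 steps counted.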